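As a bench chemist I start with the neighbours of the atoms that react. The ring `[cH:10]1[cH:3][n:7][n:9][cH:6][n:8]1` has six members, three of them nitrogens. C3 carries one hydrogen and sits between N7 and C10. C6, opposite it in the ring, also carries one hydrogen and sits between two nitrogens, N9 and N8. The partner `[CH2:4]=[CH:1]CC(C)C` is an alkene with a plain methylene end at C4 and an isobutyl group on C1.

Two bonds form, C3-C1 and C6-C4, so the two alkene carbons end up as a link across the ring in `CC(C)C[C@H:1]1[CH2:4][C@@H:6]2[N:8]=[CH:10][C@H:3]1[N:7]=[N:9]2`. C1-C4 drops to a single bond, while N7-N9 and C10-N8 each rise to a double bond.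

How high is the barrier to this step? How much energy does the whole step release? And how far do those numbers differ from level to level? The saddle point and the minima on both sides were optimised at B3LYP-D3(BJ)/def2-SVP, and every other level here is a single point on those geometries.

Barriers are counted from the separated molecules; unless something else is named they are given in electronic energy, in the gas phase, at B3LYP-D3(BJ)/def2-SVP. For the climb to the saddle point, the calculation has a barrier in electronic energy above the separated molecules at B3LYP-D3(BJ)/def2-SVP in the gas phase that comes to 15.9 kcal/mol. The step as a whole comes with a reaction energy of -15.9 kcal/mol in electronic energy between the separate, relaxed molecules of the two sides at B3LYP-D3(BJ)/def2-SVP in the gas phase.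

Three of the single points differ only in basis set. What does the first of them give? The saddle point carries a barrier in electronic energy above the separated molecules at M06-2X/6-31G(d)//B3LYP-D3(BJ)/def2-SVP in the gas phase that comes to 15.3 kcal/mol. The whole step carries a reaction energy of -22.4 kcal/mol in electronic energy between the separate, relaxed molecules of the two sides at M06-2X/6-31G(d)//B3LYP-D3(BJ)/def2-SVP in the gas phase. In electronic energy in the gas phase, the change from B3LYP-D3(BJ)/def2-SVP to M06-2X/6-31G(d)//B3LYP-D3(BJ)/def2-SVP moves the barrier, counted from the separated molecules, by 0.5 kcal/mol, which counts as about the same.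

And the second? Here the climb comes out as a barrier in electronic energy above the separated molecules at M06-2X/6-311+G(d,p)//B3LYP-D3(BJ)/def2-SVP in the gas phase that comes to 16.5 kcal/mol. Beside it stands a reaction energy of -19.9 kcal/mol in electronic energy between the separate, relaxed molecules of the two sides at M06-2X/6-311+G(d,p)//B3LYP-D3(BJ)/def2-SVP in the gas phase. In electronic energy in the gas phase, the change from B3LYP-D3(BJ)/def2-SVP to M06-2X/6-311+G(d,p)//B3LYP-D3(BJ)/def2-SVP moves the barrier, counted from the separated molecules, by 0.6 kcal/mol, which counts as about the same.

The third basis set brings a barrier in electronic energy above the separated molecules at M06-2X/def2-TZVP//B3LYP-D3(BJ)/def2-SVP in the gas phase that comes to 18.8 kcal/mol. For the whole step there is a reaction energy of -17.0 kcal/mol in electronic energy between the separate, relaxed molecules of the two sides at M06-2X/def2-TZVP//B3LYP-D3(BJ)/def2-SVP in the gas phase. In electronic energy in the gas phase, the change from B3LYP-D3(BJ)/def2-SVP to M06-2X/def2-TZVP//B3LYP-D3(BJ)/def2-SVP raises the barrier, counted from the separated molecules, by 2.9 kcal/mol.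

Two levels remain. What do they make of the same structures? The first of the pair has a barrier in electronic energy above the separated molecules at PBE0-D3(BJ)/def2-TZVP//B3LYP-D3(BJ)/def2-SVP in the gas phase that comes to 14.7 kcal/mol. Its figure for the whole step is a reaction energy of -21.6 kcal/mol in electronic energy between the separate, relaxed molecules of the two sides at PBE0-D3(BJ)/def2-TZVP//B3LYP-D3(BJ)/def2-SVP in the gas phase. In electronic energy in the gas phase, the change from B3LYP-D3(BJ)/def2-SVP to PBE0-D3(BJ)/def2-TZVP//B3LYP-D3(BJ)/def2-SVP lowers the barrier, counted from the separated molecules, by 1.2 kcal/mol.

The last single point gives a barrier in electronic energy above the separated molecules at ωB97M-V/def2-TZVP//B3LYP-D3(BJ)/def2-SVP in the gas phase that comes to 19.3 kcal/mol. With it comes a reaction energy of -19.5 kcal/mol in electronic energy between the separate, relaxed molecules of the two sides at ωB97M-V/def2-TZVP//B3LYP-D3(BJ)/def2-SVP in the gas phase. In electronic energy in the gas phase, the change from B3LYP-D3(BJ)/def2-SVP to ωB97M-V/def2-TZVP//B3LYP-D3(BJ)/def2-SVP raises the barrier, counted from the separated molecules, by 3.5 kcal/mol.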